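Start with what the drawings alone can show. One molecule is `[CH:3]#[N+:1][NH-:9]`: C3 carries one hydrogen and is triple-bonded to N1, which bears a formal positive charge, and N9 at the other end of the chain carries one hydrogen and a formal negative charge. The other molecule is `C/[CH:4]=[CH:6]\[N+](=O)[O-]`: C4-C6 is drawn double, the methyl group stands on C4 and the nitro group stands on C6. C3 and N9 are the two ends of the chain, and C4 and C6 are the two carbons they have to reach. Which end meets which carbon is left open by the drawings.

The fork has two branches. The nitro-bearing carbon at nitrogen path is `[CH:3]#[N+:1][NH-:9].C/[CH:4]=[CH:6]\[N+](=O)[O-]>>C[C@@H:4]1[CH:3]=[N:1][NH:9][C@@H:6]1[N+](=O)[O-]`: C3-C4 forms and N9-C6 forms. The nitro-bearing carbon at carbon path is `[CH:3]#[N+:1][NH-:9].C/[CH:4]=[CH:6]\[N+](=O)[O-]>>C[C@@H:4]1[NH:9][N:1]=[CH:3][C@@H:6]1[N+](=O)[O-]`: C3-C6 forms and N9-C4 forms. Both products are rings of five atoms, and in each of them C4-C6 drops to a single bond and N1-C3 drops from a triple to a double bond.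

What has to be known before anything can be said about this fork? How far have the new bonds come at each transition state? How high does each transition state stand above the common start? And does anything in the two transition states tell them apart?

Take the bonds, with one definition in place: the bond orders are of Wiberg's kind, in the IAO basis and the charges are IAO charges, at B3LYP-D3(BJ)/def2-SVP. On the nitrogen branch, C3-C4 has made 31% of its change in bond order at the transition state of the nitro-bearing carbon at nitrogen path, and N9-C6 has made 17% of its change in bond order. The same question goes to the carbon branch, where C3-C6 has made 24% of its change in bond order at the transition state of the nitro-bearing carbon at carbon path, and N9-C4 has made 28% of its change in bond order.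

Now the heights, and one convention comes in here: unless the sentence names something else, read every energy as electronic energy at ωB97M-V/def2-TZVP on geometries from B3LYP-D3(BJ)/def2-SVP in the gas phase and every barrier as measured from the separated molecules. Set side by side, the barrier in electronic energy above the separated molecules at ωB97M-V/def2-TZVP//B3LYP-D3(BJ)/def2-SVP in the gas phase on the nitro-bearing carbon at carbon path, 5.2 kcal/mol, and that on the nitro-bearing carbon at nitrogen path, 5.0 kcal/mol, are about the same. How wide is the gap between them? In the calculation, the barrier in electronic energy above the separated molecules at ωB97M-V/def2-TZVP//B3LYP-D3(BJ)/def2-SVP in the gas phase of the nitro-bearing carbon at nitrogen path and that of the nitro-bearing carbon at carbon path lie 0.2 kcal/mol apart, which counts as about the same. Can a verdict rest on a gap of that size? The nitro-bearing carbon at nitrogen path and the nitro-bearing carbon at carbon path lie too close to name a winner.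

What about the other end of the reaction, the two rings? Here the reaction energy in electronic energy between the separate, relaxed molecules of the two sides at ωB97M-V/def2-TZVP//B3LYP-D3(BJ)/def2-SVP in the gas phase on the nitro-bearing carbon at nitrogen path, -71.6 kcal/mol, is lower than that on the nitro-bearing carbon at carbon path, -68.1 kcal/mol.

Back to the transition states, one question at a time. Where do they stand on their paths? The computed answer is that the transition state is early in both paths. Do the two new bonds of the carbon branch differ in progress? Here at the transition state of the nitro-bearing carbon at carbon path, N9-C4 and C3-C6 are about equally far along. C3 gains a new carbon-carbon bond on each branch, to C4 on one and to C6 on the other. Does its charge tell the branches apart? For this atom, the charge on C3 at the transition state of the nitro-bearing carbon at carbon path, -0.11 e, and that at the transition state of the nitro-bearing carbon at nitrogen path, -0.12 e, are about the same. And N9, the other end of the chain? The calculation places -0.33 e on N9 at the transition state of the nitro-bearing carbon at nitrogen path beside -0.35 e on N9 at the transition state of the nitro-bearing carbon at carbon path.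

One comparison of the two barriers remains: the barrier in electronic energy above the separated molecules at B3LYP-D3(BJ)/def2-SVP in the gas phase on the nitro-bearing carbon at carbon path, 2.1 kcal/mol, and that on the nitro-bearing carbon at nitrogen path, 1.3 kcal/mol, are about the same.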